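What has to happen to the bonds in `CC[C@H:3](COC(C)=O)[C:1](=O)[N:4]=[N+:6]=[N-:5]>>CC[C@H:3](COC(C)=O)[N:4]=[C:1]=O.[N:6]#[N:5]`, and how high is the barrier of this step?

Take the bonds that have to change: C3-N4 has to form, and C3-C1 and N4-N6 have to break. The step drawn here, read from left to right, is a Curtius rearrangement. Now the molecules. One molecule stands on the left and two stand on the right. The reactant `CC[C@H:3](COC(C)=O)[C:1](=O)[N:4]=[N+:6]=[N-:5]` is an acyl azide. C1 is its carbonyl carbon, joined to the oxygen, to C3 and to the azide chain. That chain runs N4, N6, N5, with the formal positive charge on the middle atom N6 and the formal negative charge on the end atom N5. N4 is joined to C1 by a single bond and to N6 by a double bond. C3 is a stereocentre. It bears one hydrogen, an ethyl group, and a methylene arm that ends in an acetate ester. No bond of the ethyl group or of the ester group changes in this step, and the hydrogen stays on C3. In the isocyanate `CC[C@H:3](COC(C)=O)[N:4]=[C:1]=O`, C3 bears N4 in the place where it bore C1, and C1-N4 rises to a double bond. C1 now carries only N4 and its oxygen. The chirality mark on C3 is written alike on both sides of the reaction. The rest of the chain leaves as dinitrogen, `[N:6]#[N:5]`, in which N6-N5 rises to a triple bond.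

Electronic energies in the gas phase, barriers from the reactant at its lowest located minimum; both levels on geometries from B3LYP-D3(BJ)/def2-SVP. The barrier of this step: 33.6 kcal/mol at B3LYP/def2-SVP; 35.2 kcal/mol at B3LYP-D3(BJ)/def2-SVP; the move, +1.6 kcal/mol. Among the 211 steps of its class computed alike the median move is +0.3 kcal/mol; between -0.2 kcal/mol and +0.6 kcal/mol lie eight of ten: this step lies over the upper end of that span. A small median move, +0.3 kcal/mol: what counts on a next step of this class computed alike is the allowance, 0.5 kcal/mol around the barrier at B3LYP/def2-SVP with the median added: it held in eight of ten or more of these steps. On this step itself 33.6 kcal/mol with the median added gives 33.9 kcal/mol, 1.3 kcal/mol from the 35.2 kcal/mol at B3LYP-D3(BJ)/def2-SVP: outside that allowance; with nothing added the two barriers lie 1.6 kcal/mol apart; this step is one of the 211 steps counted. B3LYP-D3(BJ)/def2-SVP puts this step's barrier too high: on the same geometries ωB97M-V/def2-TZVP gives 27.2 kcal/mol.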